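What sits on the reacting atoms in `Cc1cc(-c2ccccn2)c[n:3][c:5]1[N:1]=[N+:2]=[N-:7]>>Cc1cc(-c2ccccn2)c[n:3]2[c:5]1[n:1][n:2][n:7]2`? The azide group stands on C5 of a pyridine ring, with N1 as its attached nitrogen and N7 as its terminal one. C5 is bonded directly to the ring nitrogen N3, and its other ring neighbour is the carbon with the methyl group. N3 has an unsubstituted ring carbon as its other neighbour, and the carbon beyond that one carries a second pyridine ring. N3-N7 is the one bond that forms. The product has a new five-membered ring of N3, C5, N1, N2 and N7, fused to the ring that held the azide group.

The step drawn here, read from left to right, is an azide-tetrazole ring closure.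

A sceptic wants to know what a single barrier for this step is worth. The saddle point and the minima on both sides were optimised at B3LYP-D3(BJ)/def2-SVP, and every other level here is a single point on those geometries. So what has to be known? How high is the barrier at the level of the geometry, what does each single point give, and how far does each value lie from the starting one?

The setting, unless another is named: electronic energy, B3LYP-D3(BJ)/def2-SVP, the gas phase, with a barrier measured from the reactant at its lowest located minimum. The starting value is a 19.9 kcal/mol barrier above the reactant at its lowest located minimum, in electronic energy at B3LYP-D3(BJ)/def2-SVP in the gas phase. The first single point yields a 20.8 kcal/mol barrier above the reactant at its lowest located minimum, in electronic energy at M06-2X/6-31G(d)//B3LYP-D3(BJ)/def2-SVP in the gas phase. The second comes to a 19.5 kcal/mol barrier above the reactant at its lowest located minimum, in electronic energy at PBE0-D3(BJ)/def2-TZVP//B3LYP-D3(BJ)/def2-SVP in the gas phase. The third gives a 19.6 kcal/mol barrier above the reactant at its lowest located minimum, in electronic energy at ωB97M-V/def2-TZVP//B3LYP-D3(BJ)/def2-SVP in the gas phase. The fourth gives a 21.2 kcal/mol barrier above the reactant at its lowest located minimum, in electronic energy at ωB97X-D/def2-TZVP//B3LYP-D3(BJ)/def2-SVP in the gas phase.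

Now the other end of the step: where does the fused product lie against the azide? The optimised structures themselves have a 0.5 kcal/mol reaction energy between the reactant and the product, each at its lowest located minimum, in electronic energy at B3LYP-D3(BJ)/def2-SVP in the gas phase. The first single point yields a -5.8 kcal/mol reaction energy between the reactant and the product, each at its lowest located minimum, in electronic energy at M06-2X/6-31G(d)//B3LYP-D3(BJ)/def2-SVP in the gas phase. The second comes to a -5.3 kcal/mol reaction energy between the reactant and the product, each at its lowest located minimum, in electronic energy at PBE0-D3(BJ)/def2-TZVP//B3LYP-D3(BJ)/def2-SVP in the gas phase. The third gives a -5.6 kcal/mol reaction energy between the reactant and the product, each at its lowest located minimum, in electronic energy at ωB97M-V/def2-TZVP//B3LYP-D3(BJ)/def2-SVP in the gas phase. The fourth gives a -4.2 kcal/mol reaction energy between the reactant and the product, each at its lowest located minimum, in electronic energy at ωB97X-D/def2-TZVP//B3LYP-D3(BJ)/def2-SVP in the gas phase.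

That leaves the last question, how far each barrier lies from the starting value, taken in the same order. Going from B3LYP-D3(BJ)/def2-SVP to M06-2X/6-31G(d)//B3LYP-D3(BJ)/def2-SVP, in electronic energy in the gas phase, moves the barrier, counted from the reactant at its lowest located minimum, by 0.9 kcal/mol: the two values count as about the same. For the second single point, going from B3LYP-D3(BJ)/def2-SVP to PBE0-D3(BJ)/def2-TZVP//B3LYP-D3(BJ)/def2-SVP, in electronic energy in the gas phase, moves the barrier, counted from the reactant at its lowest located minimum, by 0.4 kcal/mol: the two values count as about the same. For the third, going from B3LYP-D3(BJ)/def2-SVP to ωB97M-V/def2-TZVP//B3LYP-D3(BJ)/def2-SVP, in electronic energy in the gas phase, moves the barrier, counted from the reactant at its lowest located minimum, by 0.3 kcal/mol: the two values count as about the same. And for the fourth, going from B3LYP-D3(BJ)/def2-SVP to ωB97X-D/def2-TZVP//B3LYP-D3(BJ)/def2-SVP, in electronic energy in the gas phase, raises the barrier, counted from the reactant at its lowest located minimum, by 1.3 kcal/mol.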